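Let us start with what we can read off the drawing: `Br/[CH:3]=[CH:5]/[CH:4]=[CH2:2].Fc1cccc(C[CH:6]=[O:9])c1>>Fc1cccc(C[C@@H:6]2[CH2:2][CH:4]=[CH:5][C@H:3](Br)[O:9]2)c1`. The diene `[CH2:2]=[CH:4]/[CH:5]=[CH:3]/Br` carries a bromine directly on its terminus C3, and the aldehyde `[O:9]=[CH:6]Cc1cccc(F)c1` carries a benzyl group, with a fluorine on its ring, on the carbonyl carbon C6. The other member pairs the same aldehyde with `[CH2:2]=[CH:4][CH:5]=[CH2:3]`, which has a hydrogen in that place. So the one change we have made sits on an atom that gains a bond. As drawn, C2-C6 and C3-O9 form, C2-C4, C3-C5 and C6-O9 drop to single bonds, and C4-C5 rises to a double bond. The product `Fc1cccc(C[C@@H:6]2[CH2:2][CH:4]=[CH:5][C@H:3](Br)[O:9]2)c1` has a ring of six atoms with O9 in it, and the bromine stays on C3.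

What should a bromine do there? The forecaster reasoned that the diene would supply the electrons and that the carbonyl would accept them. It reasoned that C2-C6 would run ahead of C3-O9 and that cationic character would gather at C3. The forecaster expected bromine to pull electron density inductively and make the diene a poorer nucleophile. The forecaster concluded that lone-pair donation from bromine into a cationic C3 should outweigh that loss, and it expected the bromo member to have the lower barrier by a definite gap.

Here the level is ωB97M-V/def2-TZVP//B3LYP-D3(BJ)/def2-SVP in the gas phase, energies are told in electronic energy and a barrier is measured from the separated molecules, save where something else is named. On the direction of the effect, the blind forecast that the bromo member would have the lower barrier holds: the barrier in electronic energy above the separated molecules at ωB97M-V/def2-TZVP//B3LYP-D3(BJ)/def2-SVP in the gas phase for the hydrogen member, 24.2 kcal/mol, is higher than that for the bromo member, 22.8 kcal/mol. The blind forecast of 1.5 kcal/mol for the gap by which the bromo member would lie below the other, both barriers taken in electronic energy above the separated molecules at ωB97M-V/def2-TZVP//B3LYP-D3(BJ)/def2-SVP in the gas phase, came out 0.1 kcal/mol too large, which counts as a hit. Written as one number, the barrier in electronic energy above the separated molecules at ωB97M-V/def2-TZVP//B3LYP-D3(BJ)/def2-SVP in the gas phase of the bromo member lies 1.4 kcal/mol below that of the hydrogen member.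

Now we look at each transition state, where the reacting atoms form a ring of six atoms, endo in both members. Bond orders are Wiberg bond orders in the IAO basis, at B3LYP-D3(BJ)/def2-SVP. The bromine stands on C3. The bond to ask about next is C3-O9. The share of its change in bond order that C3-O9 has made at the transition state of the hydrogen member, 35%, is larger than that at the transition state of the bromo member, 26%. Within the bromo member, at the transition state of the bromo member, C3-O9 is less advanced than C2-C6.

We turn to the other forming bond, C2-C6. The two members are about the same in the mean share of their change in bond order that the two forming bonds have made and the share of its change in bond order that C2-C6 has made, all at the transition state.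

How evenly do the two forming bonds change? The synchronicity at the transition state of the bromo member, 0.65, is smaller than that at the transition state of the hydrogen member, 0.83.

And where does the step end? The reaction energy in electronic energy between the separate, relaxed molecules of the two sides at ωB97M-V/def2-TZVP//B3LYP-D3(BJ)/def2-SVP in the gas phase for the bromo member, -31.9 kcal/mol, is lower than that for the hydrogen member, -28.5 kcal/mol.

Last on the board, the barrier in electronic energy above the separated molecules at B3LYP-D3(BJ)/def2-SVP in the gas phase for the hydrogen member, 17.5 kcal/mol, is higher than that for the bromo member, 16.2 kcal/mol.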